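Student: In `C[C:1](C)([CH3:5])[CH2:7][CH:4]=O`, how does a methyl group end up on the aldehyde carbon while the molecule splits in two?

Tutor: Start with the ring of four atoms in which everything happens: C1, C5, C4 and C7. With labels the reactant is `C[C:1](C)([CH3:5])[CH2:7][CH:4]=O`. C1 is the quaternary carbon, C5 is one of its methyl groups, C7 is the methylene group next to C1, and C4 is the aldehyde carbon attached to C7. In the reactant three sides of that ring are bonds already, namely C1-C5, C1-C7 and C7-C4. The fourth side, between C5 and C4, is open.

Now read the products, `C[C:1](C)=[CH2:7]` and `O=[CH:4][CH3:5]`. The methyl carbon has left C1 and sits on the aldehyde carbon, so C5-C4 forms and C1-C5 breaks. The aldehyde carbon has let go of the methylene group, so C7-C4 breaks. What remains between C1 and C7 is drawn as a double bond in the alkene, so C1-C7 rises to a double bond.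

That leaves questions which the drawings alone cannot settle. Where on the path does the transition state lie? How high is it? And do the two breaking bonds and the new bond change at once, or one after the other?

Two conventions are needed for the walk along the path. On energies, barriers are counted from the minimum at the reactant end of the path; unless something else is named they are given in electronic energy, in the gas phase, at B3LYP-D3(BJ)/def2-SVP. On bonding, the bond orders are of Wiberg's kind, in the IAO basis.

Look at the top of the path and ask where the methyl carbon stands between its old partner and its new one, and how the link from the methylene group to the aldehyde carbon is doing there. The calculation finds that at 48% of the stretch of the path in which the bonds change the electronic energy at B3LYP-D3(BJ)/def2-SVP in the gas phase is 81.8 kcal/mol above the minimum at the reactant end of the path, with C5-C4 at 1.92 Å (bond order 0.56), C1-C5 at 2.35 Å (0.27), C7-C4 at 1.60 Å (0.82). As for the saddle point, the transition state lies at 48% of the stretch of the path in which the bonds change.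

The height of the climb is then a barrier in electronic energy above the minimum at the reactant end of the path at B3LYP-D3(BJ)/def2-SVP in the gas phase that comes to 81.8 kcal/mol. A second treatment of the same geometries yields a barrier in electronic energy above the minimum at the reactant end of the path at ωB97M-V/def2-TZVP//B3LYP-D3(BJ)/def2-SVP in the gas phase that comes to 85.1 kcal/mol.

Beyond the top, keep your eye on the same three distances, and in particular on the side of the ring that joins the two fragments which must come apart. Further on, at 74% of the stretch of the path in which the bonds change the electronic energy at B3LYP-D3(BJ)/def2-SVP in the gas phase is 58.7 kcal/mol above the minimum at the reactant end of the path, with C5-C4 at 1.59 Å (bond order 0.94), C1-C5 at 2.52 Å (0.01), C7-C4 at 1.86 Å (0.42).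

Compare the entries for each bond at the two points yourself; that is the best way to get a feeling for how the methyl group travels and when the fragments let go of each other.

Your remaining question was about the sequence of the bond changes. As for the new bond and the link to the methylene group, along the path C7-C4 lags behind C5-C4.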